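My step: `Br[C:2]#[CH:9].C1CO[BH:6]O1>>Br/[CH:2]=[CH:9]/[B:6]1OCCO1`. C9-B6 and C2-H6 have to form. B6-H6 has to break. So H6 moves off boron onto C2, and B6 lands on C9. C9-C2 is drawn triple on the left and double on the right. C2 carries the bromine on both sides. C9 carries its own hydrogen on both sides. B6 carries H6 and two ring oxygens.

The step drawn here, read from left to right, is a hydroboration of an alkyne by a free monomeric borane, boron and hydrogen adding to one side over four centres.

Partner A is `[CH:9]#[C:2]Br`, which bears C2 and C9, and partner B is `[BH:6]1OCCO1`, which bears H6 and B6. Partner A is two carbons joined by a triple bond, with the bromine on one of them. Partner B holds a five-membered ring: one boron, two oxygens, two carbons.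

So what is open? Which partner gives electrons? What does it cost to bend each partner into shape? How high is the climb, and where does the step end?

I start with geometry. How long are the three bonds at the saddle point? The optimised structure has 1.83 Å for C9-B6 and 1.71 Å for C2-H6 and 1.26 Å for B6-H6 at the transition state. I need the ends of the path for scale. The breaking bond starts from B6-H6 at 1.20 Å at the reactant end of the path. The new bonds end with C9-B6 at 1.55 Å at the product end of the path and C2-H6 at 1.09 Å.

Lengths give me distance. I want bond orders too. The bond orders are of Wiberg's kind, in the IAO basis and the charges are IAO charges, at B3LYP-D3(BJ)/def2-SVP. Do the two new bonds grow at one pace? Which has come further? I read a bond order of 0.46 for C9-B6 at the transition state, a bond order of 0.15 for C2-H6 and a bond order of 0.66 for B6-H6. C9-B6 has made 46% of its change in bond order, and C2-H6 has made 16% of its change in bond order. C9-B6 is further along than C2-H6 at the transition state. The three forming and breaking bonds have made 31% of their change in bond order on average at the transition state. This is an early transition state, and the path runs in one stage.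

What is the motion across the saddle point? The calculation finds a single imaginary frequency of 689i cm-1, and C2-H6 makes up 83% of the stretching of the three forming and breaking bonds in the imaginary mode.

Next I turn to charge. Partner A has given up 0.17 e of charge at the transition state, and partner B has taken up 0.17 e of charge at the transition state. The carbon that takes H6 is C2. I set C2 with a charge of -0.17 e at the reactant end of the path beside C2 with a charge of -0.02 e at the transition state. For H6 I place H6 with a charge of 0.00 e at the reactant end of the path next to H6 with a charge of 0.04 e at the transition state.

Now the height. The level is ωB97X-D/def2-TZVP//B3LYP-D3(BJ)/def2-SVP in the gas phase, the energies are given in electronic energy and a barrier is counted from the separated molecules, unless something else is named. In the calculation the climb is a 36.9 kcal/mol barrier in electronic energy above the separated molecules at ωB97X-D/def2-TZVP//B3LYP-D3(BJ)/def2-SVP in the gas phase.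

What does the bending cost? The 8.6 kcal/mol of electronic energy to distort partner A, the 22.7 kcal/mol of electronic energy to distort partner B and the electronic interaction energy of 1.9 kcal/mol between them add up to the barrier of 33.2 kcal/mol in electronic energy above the separated molecules at B3LYP-D3(BJ)/def2-SVP in the gas phase.

Does a continuum of acetonitrile move the height? The barrier, counted from the separated molecules, moves by 0.6 kcal/mol on the way from the gas phase into the SMD (solvation model based on density) continuum model of acetonitrile, at B3LYP-D3(BJ)/def2-SVP, in electronic energy: the two values count as about the same.

Where does the step end? The step closes with a -59.0 kcal/mol reaction energy in electronic energy between the separate, relaxed molecules of the two sides at ωB97X-D/def2-TZVP//B3LYP-D3(BJ)/def2-SVP in the gas phase.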